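`C[N:2]1[C:3](=O)[CH2:9][C@H:4]1C=O`

Two bonds have to break in this four-membered ring: C9-C3 and C4-N2. The other two ring bonds stay, and each rises to a double bond: C9-C4 in the new alkene, which carries the aldehyde group on C4, and N2-C3 in the isocyanate, where the nitrogen N2 keeps its methyl group. The starting material `CN1C(=O)C[C@H]1C=O` gives `CN=C=O` and `C=CC=O`.

As drawn, from left to right, this step is a [2+2] cycloreversion of a beta-lactam to an alkene and an isocyanate.

Someone who makes rings like this one has plain questions to ask of the structures. How high is the barrier this ring has to cross? How much does that number change with the choice of level? And what does the step cost from start to finish, level by level?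

The saddle point and the minima on both sides were optimised at B3LYP-D3(BJ)/def2-SVP, and every other level here is a single point on those geometries. What follows is electronic energy at B3LYP-D3(BJ)/def2-SVP in the gas phase wherever nothing else is named, with each barrier counted from the reactant at its lowest located minimum. For this step, the calculation arrives at a barrier of 53.9 kcal/mol in electronic energy above the reactant at its lowest located minimum at B3LYP-D3(BJ)/def2-SVP in the gas phase. Another basis set brings a barrier of 51.1 kcal/mol in electronic energy above the reactant at its lowest located minimum at B3LYP-D3(BJ)/6-31G(d)//B3LYP-D3(BJ)/def2-SVP in the gas phase. A different functional with a different basis set comes to a barrier of 55.9 kcal/mol in electronic energy above the reactant at its lowest located minimum at PBE0-D3(BJ)/def2-TZVP//B3LYP-D3(BJ)/def2-SVP in the gas phase.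

Now the balance between the ring and its two products. The level of the geometry gives a 15.1 kcal/mol reaction energy in electronic energy between the separate, relaxed molecules of the two sides at B3LYP-D3(BJ)/def2-SVP in the gas phase. The second basis set brings a 15.2 kcal/mol reaction energy in electronic energy between the separate, relaxed molecules of the two sides at B3LYP-D3(BJ)/6-31G(d)//B3LYP-D3(BJ)/def2-SVP in the gas phase. The remaining level comes to an 18.5 kcal/mol reaction energy in electronic energy between the separate, relaxed molecules of the two sides at PBE0-D3(BJ)/def2-TZVP//B3LYP-D3(BJ)/def2-SVP in the gas phase.

Back to the barrier, taking the levels in the same order. Set against B3LYP-D3(BJ)/def2-SVP, B3LYP-D3(BJ)/6-31G(d)//B3LYP-D3(BJ)/def2-SVP lowers the barrier, counted from the reactant at its lowest located minimum, by 2.8 kcal/mol, both in electronic energy in the gas phase. For the remaining level, set against B3LYP-D3(BJ)/def2-SVP, PBE0-D3(BJ)/def2-TZVP//B3LYP-D3(BJ)/def2-SVP raises the barrier, counted from the reactant at its lowest located minimum, by 2.1 kcal/mol, both in electronic energy in the gas phase.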